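A: The forecaster thought at once of the empty p orbital on boron.

B: On which molecule?

A: This one, as drawn: `C[B:8](C)[C@@H:7]1[CH:6]=[CH:1][C:3](c2ccco2)=[CH:5]1>>C[B:8](C)[C@H:6]1[CH:7]=[CH:5][C:3](c2ccco2)=[CH:1]1`. As drawn, from left to right, this step is a [1,5]-sigmatropic shift of a boryl group around a cyclopentadiene ring. The two sides of this step are mirror images of one molecule, which a drawing without stereo marks does not show: the step is degenerate.

B: Read me the ring.

A: It has five atoms: C7, C6, C1, C3 and C5. In the reactant the dimethylboryl group stands on C7, the furyl group stands on C3, and the ring double bonds are C6-C1 and C3-C5.

B: And what must change?

A: B8-C7 breaks and B8-C6 forms in the same step. C7-C5 and C1-C3 rise to double bonds, while C6-C1 and C3-C5 drop to single bonds. The furyl group stays on C3.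

B: Where did the empty orbital lead the reasoning?

A: The forecaster pictured a bridged, three-center transition state with the boron over the C6-C7 edge. It reasoned that the empty orbital should overlap with the allyl-like pi system on the rest of the ring. That overlap should stabilize the transition state far more than it would for a migrating hydrogen.

B: And the substituents?

A: The forecaster judged that the furyl group would neither help nor hinder much. It expected that group to trim the barrier slightly through conjugation. It reasoned that the methyl groups on boron should raise the barrier slightly, since they would reduce the Lewis acidity behind the bridging.

B: What shape did it give the saddle point?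

A: The forecaster reasoned that reactant and product share one constitution. It concluded that the transition state must be symmetric and central, with the boron equidistant from C6 and C7. It expected both boron-carbon distances to be stretched beyond a normal single bond.

B: Now the calculation. How high is the climb?

A: Barriers are counted from the minimum at the reactant end of the path; unless something else is named they are given in free energy (harmonic, 1 atm), in the gas phase, at B3LYP-D3(BJ)/def2-TZVP//B3LYP-D3(BJ)/def2-SVP. On that footing the calculation gives a 6.4 kcal/mol barrier in free energy (harmonic, 1 atm) above the minimum at the reactant end of the path at B3LYP-D3(BJ)/def2-TZVP//B3LYP-D3(BJ)/def2-SVP in the gas phase. The blind forecast of 11.0 kcal/mol for the barrier in free energy (harmonic, 1 atm) above the minimum at the reactant end of the path at B3LYP-D3(BJ)/def2-TZVP//B3LYP-D3(BJ)/def2-SVP in the gas phase was 4.6 kcal/mol too high.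

B: How far does the boron get from C7?

A: The path starts with B8-C7 at 1.61 Å at the reactant end of the path and reaches the saddle point with B8-C7 at 1.79 Å at the transition state. The forecast of 1.85 Å for B8-C7 was 0.06 Å too long, which counts as a hit.

B: And on the side of the bond that forms?

A: The optimised saddle point has B8-C6 at 1.80 Å. The forecast of 1.85 Å for B8-C6 was 0.05 Å too long, which counts as a hit. The path ends with B8-C6 at 1.61 Å at the product end of the path.

B: What do the electrons do on the way?

A: Bond orders are Wiberg bond orders in the IAO basis and charges are IAO charges, at B3LYP-D3(BJ)/def2-SVP. Boron carries 0.34 e on B8 at the reactant end of the path and 0.29 e on B8 at the transition state. The carbon that starts with the boron shows -0.23 e on C7 at the reactant end of the path and -0.19 e on C7 at the transition state. Its neighbour shows -0.14 e on C6 at the reactant end of the path and -0.19 e on C6 at the transition state.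

B: And the bonds to boron at the saddle point?

A: The two contacts show a B8-C6 bond order of 0.52 and a B8-C7 bond order of 0.53.

B: What of the ring?

A: The ring bonds reaching out from C7 and C6 show a C7-C5 bond order of 1.30 and a C6-C1 bond order of 1.30. The two ring bonds at C3 show a C1-C3 bond order of 1.37 and a C3-C5 bond order of 1.38.

B: How far have the bonds to boron come?

A: B8-C6 has made 53% of its change in bond order, and B8-C7 has made 45% of its change in bond order. On average the two forming and breaking bonds stand at 49% of their change in bond order, and the step has a synchronicity of 0.93 at the transition state. The blind forecast that the transition state would be central holds: this is a central transition state.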